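`CS(=O)(=O)c1cc(ccc1)-c1cc[c:9](-[c:3]2[n:7]([n:8]c(c2)C(F)(F)F)-[c:5]2[cH:1]ccc[c:6]2C(F)(F)[F:2])s1`

The bond N7-C5 is the part that moves, joining a pyrazole ring to a benzene ring: `CS(=O)(=O)c1cc(ccc1)-c1cc[c:9](-[c:3]2[n:7]([n:8]c(c2)C(F)(F)F)-[c:5]2[cH:1]ccc[c:6]2C(F)(F)[F:2])s1`. No bond forms or breaks: this is the passage of two linked aromatic rings through a common plane. The benzene ring carries a trifluoromethyl group, and the pyrazole ring carries a second trifluoromethyl group and a thiophene ring, which in turn bears a phenyl ring with a methylsulfonyl group. Of the four atoms beside the axis, C6 bears a trifluoromethyl group, C1 bears a hydrogen, C3 bears an aryl ring and N8 is bare. The neural network potential OrbMol v2 produced both energies and geometries. At the top of the barrier C3 faces C1 and N8 faces C6. A second flat form, C3 beside C6, was left out.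

The forecaster began from the unequal flanks of the axis and judged the passage that paired large with small on each side to be the easier route. At the start, the trifluoromethyl group and the thiophene ring were both taken to push the benzene ring well out of the pyrazole plane, though a little short of perpendicular, as the ring could lean to stack against the thiophene. Going flat was expected to lose that stacking and to press the fluorines against the lone pair on N8, the main cost, both steric and electrostatic, with F2 rotating to straddle the contact. H1 was thought to be driven into C3 and C9 at a lower price, as the thiophene could turn away from the pyrazole plane. The five-membered ring, splaying its outer bonds, seemed to relieve both contacts compared with a biaryl built from six-membered rings. Some recovered conjugation and bond-angle bending were counted as further help. The forecaster therefore committed to a moderate barrier.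

Values are gas-phase electronic energy, measured from the first minimum. The passage costs a barrier of 11.6 kcal/mol. The barrier is that of a single starting conformer. The guess of 11.0 kcal/mol for the barrier was 0.6 kcal/mol too low. End minus start is 0.3 kcal/mol, too little to call one the lower. The potential approximates ωB97M-V/def2-TZVPD. The geometries follow the same path. The angle between the two ring planes is about 70° in the starting form, 1° at the top of the barrier and about 70° in the final form. The guess for the twist at the start, 75°, lay about 5° too wide. The torsion C3-N7-C5-C6 is 179° at the top of the barrier. The bond itself and its neighbouring angle come next. N7-C5 is 1.43 Å at all three points. The angle N7-C5-C6 reads 124° at the top of the barrier, against 121° in the starting form and 121° in the final form. The contacts complete the account. On the edge where C3 faces C1, the closest contact at the top of the barrier is C9···H1 at 2.20 Å. Where N8 passes C6, the nearest approach is N8···F2 at 2.64 Å. C9-C3 turns as well on the way.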